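Trust the drawing and nothing else to begin with: `O=c1o[c:6](-c2ccccc2)[cH:7][cH:8][cH:2]1.C[C:4]#[CH:9]>>C[C:4]1=[CH:9][C@H:2]2C(=O)O[C@:6]1(c1ccccc1)[CH:7]=[CH:8]2`. C6 carries the phenyl group and is bonded to the ring oxygen. C2 stands next to the carbonyl carbon. C7 and C8 lie between C6 and C2 and bear hydrogen alone. On the alkyne, C4 carries the methyl group and C9 carries a hydrogen. The pyrone is a six-membered ring. Two bonds form as drawn, C2-C9 and C6-C4. In the drawn product C8-C7 is a double bond, and so is C9-C4. The carbonyl group and the ring oxygen both stay in the drawn product.

The step drawn here, read from left to right, is a Diels-Alder reaction of a 2-pyrone with an alkyne.

What might be guessed from the structures alone? The forecaster pictured both new bonds forming in one concerted event, with one transition state and no intermediate. It mistook C2 for the electrophilic end of the ring, which in this pyrone is C6, and reasoned that C9 should be the nucleophilic end of the alkyne. The forecaster argued that joining the two substituted carbons C6 and C4 should be costly, so C2-C9 should change before C6-C4. The forecaster reasoned that the ring must give up its delocalization and that the alkyne has no withdrawing group, so the reaction should be sluggish. The forecaster expected a central transition state.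

None of this counts until the terms of the figures are plain: unless something else is named, an energy here is an electronic energy at B3LYP-D3(BJ)/def2-SVP in the gas phase, and a barrier is counted from the complex of the two partners. Likewise, the bond orders are of Wiberg's kind, in the IAO basis.

Where do C2, C9, C6 and C4 stand at the opening point of the stretch? 2% into the stretch of the path in which the bonds change, the electronic energy at B3LYP-D3(BJ)/def2-SVP in the gas phase stands at 13.5 kcal/mol above the complex of the two partners; C2-C9 is 2.54 Å long (bond order 0.06), C6-C4 is 2.75 Å long (0.04).

Where does the transition state lie? The transition state comes at 41% of the stretch of the path in which the bonds change. The blind forecast that the transition state would be central does not hold: the two forming bonds have made 35% of their change in bond order at the transition state, on average: by that measure (under 40% early, over 60% late) it is early; where it lies on the way, in per cent of the stretch, is another measure.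

How high does that saddle stand? The calculation gives a 29.9 kcal/mol barrier in electronic energy above the complex of the two partners at ωB97M-V/def2-TZVP//B3LYP-D3(BJ)/def2-SVP in the gas phase. Along the path itself stands a 26.6 kcal/mol barrier in electronic energy above the complex of the two partners at B3LYP-D3(BJ)/def2-SVP in the gas phase. The blind forecast of 27.0 kcal/mol for the barrier in electronic energy above the complex of the two partners at B3LYP-D3(BJ)/def2-SVP in the gas phase came out 0.4 kcal/mol too high, which counts as a hit.

Do C2-C9 and C6-C4 change in step? C2-C9 reaches half of its change at 46% of the stretch of the path in which the bonds change, and C6-C4 reaches half of its change at 57% of that stretch. On the sequence, the blind forecast that C2-C9 would change before C6-C4 along the path has the numbers leaning its way: they put C2-C9 ahead, though not by enough on every measure for a firm call.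

And the shape of the path? The forecast that the path would run in one stage holds: the path runs in one stage.

Past the saddle, how long are C2-C9 and C6-C4? 51% into the stretch of the path in which the bonds change, the electronic energy at B3LYP-D3(BJ)/def2-SVP in the gas phase stands at 24.7 kcal/mol above the complex of the two partners; C2-C9 is 1.96 Å long (bond order 0.57), C6-C4 is 2.28 Å long (0.40). The point at 51% of that stretch is not the path's end: its energy stands 48.9 kcal/mol above the minimum at the product end of the path. The step as drawn comes out with a -24.2 kcal/mol reaction energy in electronic energy between the minima at the two ends of the path at B3LYP-D3(BJ)/def2-SVP in the gas phase.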